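`Cl/[CH:6]=[CH:2]/[CH:1]=[CH2:9].CN1C(=O)[CH:7]=[CH:4]C1=O`

Let us start with the bonds. C9-C7 forms and C6-C4 forms, one at either end of the four-carbon chain of `Cl/[CH:6]=[CH:2]/[CH:1]=[CH2:9]`. The other partner is `CN1C(=O)[CH:7]=[CH:4]C1=O`, and it offers the two ring carbons C7 and C4. Inside the chain, C9-C1 drops to a single bond and C2-C6 drops to a single bond, while C1-C2 rises to a double bond. C7-C4 drops to a single bond as well. What we draw at the end is `CN1C(=O)[C@H:7]2[CH2:9][CH:1]=[CH:2][C@H:6](Cl)[C@H:4]2C1=O`, with the chlorine still on C6, next to the ring fusion at C4. At the saddle point the reacting atoms form a ring of six atoms, and the path we are looking at is the exo one.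

Now the question that we keep putting too loosely: how high is the barrier? One saddle point, one set of geometries, and yet which figure do we write next to it? Before any figure goes on the board we fix our convention: unless something else is named, an energy here is an electronic energy at ωB97M-V/def2-TZVP on geometries from B3LYP-D3(BJ)/def2-SVP in the gas phase, and a barrier is counted from the separated molecules.

With that settled, the calculation finds a barrier in electronic energy above the separated molecules at ωB97M-V/def2-TZVP//B3LYP-D3(BJ)/def2-SVP in the gas phase that comes to 16.3 kcal/mol.

What do the other levels say for these very geometries? Set side by side, the barrier in electronic energy above the separated molecules in the gas phase, always with the saddle point and the minima on both sides as optimised at B3LYP-D3(BJ)/def2-SVP, comes to 9.2 kcal/mol at B3LYP-D3(BJ)/def2-SVP, 13.2 kcal/mol at B3LYP-D3(BJ)/def2-TZVP, 7.6 kcal/mol at PBE0-D3(BJ)/def2-SVP and 16.3 kcal/mol at ωB97M-V/def2-TZVP.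

We can also read each of them against the level at which the geometries themselves were optimised. Keeping the functional and changing the basis set, in electronic energy in the gas phase, the change from B3LYP-D3(BJ)/def2-SVP to B3LYP-D3(BJ)/def2-TZVP//B3LYP-D3(BJ)/def2-SVP raises the barrier, counted from the separated molecules, by 3.9 kcal/mol. Keeping the basis set and changing the functional, in electronic energy in the gas phase, the change from B3LYP-D3(BJ)/def2-SVP to PBE0-D3(BJ)/def2-SVP//B3LYP-D3(BJ)/def2-SVP lowers the barrier, counted from the separated molecules, by 1.6 kcal/mol.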